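Start with the groups on the reacting atoms in `C/[N+:1]([O-:3])=[CH:7]/c1cccc(Cl)c1.CC[C:8]#[CH:9]>>CC[C:8]1=[CH:9][O:3][N:1](C)[C@@H:7]1c1cccc(Cl)c1`. On the left, C7 carries a chlorophenyl ring and a hydrogen, while N1 carries a methyl group and a formal plus charge, and O3 a formal minus charge. On the right, C8 carries an ethyl group and C9 a hydrogen.

What must change? Two bonds form: C7-C8 and O3-C9. C7-N1 drops to a single bond and C8-C9 drops to a double bond. The product holds a ring of five atoms.

The step drawn here, read from left to right, is a 1,3-dipolar cycloaddition of a nitrone to an alkyne.

The forecaster reasoned that the chlorophenyl ring lowered the energy of the nitrone through conjugation, and that part of it would be given up on the way to the transition state. It reasoned that oxygen would naturally bond to the substituted alkyne carbon, so this orientation should cost extra. A terminal alkyne was thought to be a less reactive partner than a strained or electron-poor alkene. The forecaster expected the trade of two pi bonds for two new sigma bonds to release energy strongly. It expected the lost aryl conjugation to trim that gain.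

So how high is the climb? Before you read any energy, fix the convention: unless the sentence names something else, read every energy as electronic energy at ωB97M-V/def2-TZVP on geometries from B3LYP-D3(BJ)/def2-SVP in the gas phase and every barrier as measured from the separated molecules. The calculation gives a barrier of 16.5 kcal/mol in electronic energy above the separated molecules at ωB97M-V/def2-TZVP//B3LYP-D3(BJ)/def2-SVP in the gas phase. On the height of that climb, the blind forecast of 18.0 kcal/mol for the barrier in electronic energy above the separated molecules at ωB97M-V/def2-TZVP//B3LYP-D3(BJ)/def2-SVP in the gas phase was 1.5 kcal/mol too high, which counts as a hit.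

Now walk through the kinds of energy. With zero-point energy you reach a barrier of 17.5 kcal/mol in electronic energy with zero-point energy above the separated molecules at ωB97M-V/def2-TZVP//B3LYP-D3(BJ)/def2-SVP in the gas phase. Next comes a barrier of 17.0 kcal/mol in enthalpy above the separated molecules at ωB97M-V/def2-TZVP//B3LYP-D3(BJ)/def2-SVP in the gas phase. And free energy? The harmonic treatment brings a barrier of 30.1 kcal/mol in free energy (harmonic, 1 atm) above the separated molecules at ωB97M-V/def2-TZVP//B3LYP-D3(BJ)/def2-SVP in the gas phase. Handling the low modes after Grimme brings a barrier of 30.9 kcal/mol in free energy (low modes after Grimme, 1 atm) above the separated molecules at ωB97M-V/def2-TZVP//B3LYP-D3(BJ)/def2-SVP in the gas phase.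

For molecules in a solvent, the standard state of a free energy is a fixed concentration of every species, the molar one, in place of a fixed pressure. The harmonic treatment on that footing comes to a barrier of 28.2 kcal/mol in free energy (harmonic, 1 M) above the separated molecules at ωB97M-V/def2-TZVP//B3LYP-D3(BJ)/def2-SVP in the gas phase. The Grimme treatment on that footing comes to a barrier of 29.0 kcal/mol in free energy (low modes after Grimme, 1 M) above the separated molecules at ωB97M-V/def2-TZVP//B3LYP-D3(BJ)/def2-SVP in the gas phase.

From where do you count? The two partners also form a complex, and that minimum is a second starting point. From it you find a barrier of 22.4 kcal/mol in electronic energy above the complex of the two partners at ωB97M-V/def2-TZVP//B3LYP-D3(BJ)/def2-SVP in the gas phase. The same minimum gives a barrier of 21.5 kcal/mol in enthalpy above the complex of the two partners at ωB97M-V/def2-TZVP//B3LYP-D3(BJ)/def2-SVP in the gas phase. It also gives a barrier of 24.5 kcal/mol in free energy (harmonic, 1 atm) above the complex of the two partners at ωB97M-V/def2-TZVP//B3LYP-D3(BJ)/def2-SVP in the gas phase. Counted from the complex of the two partners the barrier in electronic energy at B3LYP-D3(BJ)/def2-SVP in the gas phase is 7.9 kcal/mol higher than counted from the separated molecules. The depth of the complex is no sharp number here: in a double-zeta basis close partners borrow each other's basis functions, and that lowers both the complex and the transition state by a few kcal/mol against the separated molecules.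

Where does the step lead? The two sides differ by a reaction energy of -45.8 kcal/mol in electronic energy between the separate, relaxed molecules of the two sides at ωB97M-V/def2-TZVP//B3LYP-D3(BJ)/def2-SVP in the gas phase. The blind forecast of -38.0 kcal/mol for the reaction energy in electronic energy between the separate, relaxed molecules of the two sides at ωB97M-V/def2-TZVP//B3LYP-D3(BJ)/def2-SVP in the gas phase was 7.8 kcal/mol too high. The path has a reaction energy of -39.8 kcal/mol in electronic energy between the minima at the two ends of the path at ωB97M-V/def2-TZVP//B3LYP-D3(BJ)/def2-SVP in the gas phase. Its counterpart is a reaction energy of -35.8 kcal/mol in electronic energy between the minima at the two ends of the path at B3LYP-D3(BJ)/def2-SVP in the gas phase.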